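`[H]/N=C(\C)[N+:8](C)([O-:5])[CH:3]=C`

Let us draw the ring in which the bonds change: at the saddle point the reacting atoms, N8, C3 and O5, form a ring of three. We start from `[H]/N=C(\C)[N+:8](C)([O-:5])[CH:3]=C`. N8 carries a formal positive charge and four substituents: the methyl group, the carbon of the imine unit, the oxygen O5 with its formal negative charge, and the vinyl carbon C3. On the other side of the arrow we have `[H]/N=C(\C)[N:8](C)[O:5][CH:3]=C`. There N8 is neutral and has three substituents, and O5 stands between N8 and C3. Reading the two drawings against each other, two bonds change. N8-C3 breaks. C3-O5 forms. The link between N8 and O5 is drawn as a single bond on both sides, and the vinyl group moves over from nitrogen to oxygen in this one step. The formal charges of the reactant are gone in the product.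

Now we need a convention before any number goes on the board: energies are given in electronic energy at B3LYP-D3(BJ)/def2-SVP in the gas phase, unless something else is named, and a barrier is counted from the minimum at the reactant end of the path. The saddle point and the minima on both sides were optimised at B3LYP-D3(BJ)/def2-SVP, and each of the other levels is a single point on those structures.

What we want to know is this. How much does the barrier move when we leave the level of the geometries? In which direction does each change take it? And how high is the barrier at each of the levels?

We take the shifts in turn, beginning with the level that shares its basis set with the geometries. The calculation gives the following: in electronic energy in the gas phase, the change from B3LYP-D3(BJ)/def2-SVP to B3LYP/def2-SVP//B3LYP-D3(BJ)/def2-SVP lowers the barrier, counted from the minimum at the reactant end of the path, by 1.3 kcal/mol. Next we go to the first of the two levels with the other basis set, and there, in electronic energy in the gas phase, the change from B3LYP-D3(BJ)/def2-SVP to M06-2X/def2-TZVP//B3LYP-D3(BJ)/def2-SVP raises the barrier, counted from the minimum at the reactant end of the path, by 2.6 kcal/mol. For the remaining level, in electronic energy in the gas phase, the change from B3LYP-D3(BJ)/def2-SVP to ωB97M-V/def2-TZVP//B3LYP-D3(BJ)/def2-SVP raises the barrier, counted from the minimum at the reactant end of the path, by 2.5 kcal/mol.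

With the shifts on the board we can write the barriers themselves beside them, in the same order of levels. By the calculation, keeping the structures of the saddle point and of the minima on both sides as B3LYP-D3(BJ)/def2-SVP gave them, the barrier in electronic energy above the minimum at the reactant end of the path in the gas phase is 29.2 kcal/mol at B3LYP-D3(BJ)/def2-SVP, 27.8 kcal/mol at B3LYP/def2-SVP, 31.8 kcal/mol at M06-2X/def2-TZVP and 31.7 kcal/mol at ωB97M-V/def2-TZVP.

The reaction energies get a corner of their own. At the level of the geometries the calculation gives a reaction energy in electronic energy between the minima at the two ends of the path at B3LYP-D3(BJ)/def2-SVP in the gas phase that comes to -31.6 kcal/mol. Beside it we write a reaction energy in electronic energy between the minima at the two ends of the path at B3LYP/def2-SVP//B3LYP-D3(BJ)/def2-SVP in the gas phase that comes to -33.7 kcal/mol. Then comes a reaction energy in electronic energy between the minima at the two ends of the path at M06-2X/def2-TZVP//B3LYP-D3(BJ)/def2-SVP in the gas phase that comes to -26.4 kcal/mol. The entry that closes the column is a reaction energy in electronic energy between the minima at the two ends of the path at ωB97M-V/def2-TZVP//B3LYP-D3(BJ)/def2-SVP in the gas phase that comes to -26.3 kcal/mol.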